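`C/[C:8]([CH3:4])=[CH:5]/[CH:1]=[N:6]/C(F)F`

Let us start with what stands on the board: two methyl groups on C8 and a difluoromethyl group on N6. Here is the whole step as drawn: `C/[C:8]([CH3:4])=[CH:5]/[CH:1]=[N:6]/C(F)F>>C[C:8](=[CH2:4])/[CH:5]=[CH:1]\[NH:6]C(F)F`. One of the two methyl groups is C4, and it holds the hydrogen H4 that we care about. C8 is double bonded to C5, C5 is joined to the imine carbon C1, and C1 is double bonded to N6. As drawn, from left to right, this step is a [1,5] sigmatropic shift of hydrogen from a methyl group, cis to the imine carbon and facing the lone pair of nitrogen, to the nitrogen of a 1-azadiene, giving a dienamine.

We can read the bookkeeping straight off the drawing. H4-N6 forms and H4-C4 breaks. C4-C8 rises to a double bond and C5-C1 rises to a double bond, while C8-C5 drops to a single bond and C1-N6 drops to a single bond. Neither structure carries a formal charge.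

What would we have said from these structures alone? The forecaster concluded that the hydrogen would pass close to midway between C4 and N6. It reasoned that the hydrogen would be partly detached from C4 while only partly attached to N6, and that this should mean a high barrier. Nitrogen as the receiving atom should lower that barrier somewhat compared with an all-carbon chain. The difluoromethyl group would partly cancel that help, since it should reduce the basicity of nitrogen. The forecaster reasoned that the breaking and forming bonds to hydrogen would change in concert. It expected the path to run in one stage. A roughly symmetric transfer should place the transition state near the middle of the path.

Now we walk the path, and first we fix our terms: what follows is electronic energy at B3LYP-D3(BJ)/def2-SVP in the gas phase, with each barrier counted from the minimum at the reactant end of the path, wherever nothing else is named. The bond orders are of Wiberg's kind, in the IAO basis.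

We keep our eyes on H4, between C4 and N6. In the calculation, 6% of the way along the stretch of the path in which the bonds change, the electronic energy at B3LYP-D3(BJ)/def2-SVP in the gas phase lies 10.2 kcal/mol above the minimum at the reactant end of the path; H4-N6 measures 1.92 Å (bond order 0.06), H4-C4 measures 1.10 Å (0.87).

Where does the transition state lie? 47% of the stretch of the path in which the bonds change lies before the transition state. The blind forecast that the transition state would be central holds: the two forming and breaking bonds have made 52% of their change in bond order at the transition state, on average: by that measure (under 40% early, over 60% late) it is central; where it lies on the way, in per cent of the stretch, is another measure.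

How high is that saddle point? The climb comes out as a 29.5 kcal/mol barrier at ωB97M-V/def2-TZVP//B3LYP-D3(BJ)/def2-SVP in the gas phase, in electronic energy, above the minimum at the reactant end of the path. Beside it stands a 25.6 kcal/mol barrier at B3LYP-D3(BJ)/def2-SVP in the gas phase, in electronic energy, above the minimum at the reactant end of the path. The blind forecast of 34.0 kcal/mol for the barrier in electronic energy above the minimum at the reactant end of the path at B3LYP-D3(BJ)/def2-SVP in the gas phase turned out 8.4 kcal/mol too high.

How far along are H4-C4 and H4-N6 at the transition state? H4-C4 and H4-N6 are about equally far along at the transition state. H4-C4 is half changed at 46% of the stretch of the path in which the bonds change, and H4-N6 is half changed at 47% of that stretch. The blind forecast that the two bonds would change together along the path is left without a verdict here.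

On the shape of the path, the forecast that the path would run in one stage holds: the path runs in one stage.

We turn to H4-N6 and H4-C4 once more. On the computed path, 100% of the way along the stretch of the path in which the bonds change, the electronic energy at B3LYP-D3(BJ)/def2-SVP in the gas phase lies 9.3 kcal/mol above the minimum at the reactant end of the path; H4-N6 measures 1.03 Å (bond order 0.82), H4-C4 measures 1.94 Å (0.05).

From the point at 100% of that stretch the energy has 7.3 kcal/mol yet to fall to the minimum at the product end of the path. The step has a reaction energy of 2.0 kcal/mol at B3LYP-D3(BJ)/def2-SVP in the gas phase, in electronic energy, between the minima at the two ends of the path.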